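In `[N-:1]=[N+:8]=[O:6].O=C(OCc1ccccc1)[CH:3]=[CH2:9]>>O=C(OCc1ccccc1)[C@H:3]1[N:1]=[N:8][O:6][CH2:9]1`, which bonds have to be made and broken, what stands at the reacting atoms, and how high is the barrier of the step?

Two bonds form, O6-C9 and N1-C3. O6-N8 is drawn double in the reactant and drops to a single bond, and C9-C3, likewise drawn double, drops to a single bond. As drawn, from left to right, this step is a 1,3-dipolar cycloaddition of nitrous oxide to an alkene.

Nitrous oxide, `[N-:1]=[N+:8]=[O:6]`, is a chain of three atoms, N1, N8 and O6 in that order, with a negative formal charge on the end atom N1 and a positive formal charge on the middle atom N8. The alkene, `[CH2:9]=[CH:3]C(=O)OCc1ccccc1`, is the benzyl ester of acrylic acid. C3 is the alkene carbon that bears the ester group and one hydrogen, and C9 is the methylene end. As drawn, the oxygen end of the chain meets the methylene end of the alkene, and the nitrogen end meets the carbon with the ester group. New in the product `O=C(OCc1ccccc1)[C@@H:3]1[CH2:9][O:6][N:8]=[N:1]1` is a five-membered ring of C3, N1, N8, O6 and C9, and the formal charges are gone. C3 now bears N1, C9, the ester group and one hydrogen, and it is a stereocentre as drawn. At the saddle point the reacting atoms form a ring of five atoms, and the transition state is s-cis: the oxygen of the non-reacting carbonyl group on C3 lies on the same side of its bond to C3 as the double bond C9-C3.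

The geometries come from B3LYP-D3(BJ)/def2-SVP; the barriers, electronic energies in the gas phase, count from the separated molecules. The barrier of this step: 23.1 kcal/mol at B3LYP-D3(BJ)/def2-SVP; 26.4 kcal/mol at B3LYP-D3(BJ)/def2-TZVP; the move, +3.3 kcal/mol. The 79 steps of its class computed alike show +3.5 kcal/mol in the median for that change, eight of ten between +3.0 kcal/mol and +4.1 kcal/mol: this step lies inside that span. The barrier at B3LYP-D3(BJ)/def2-TZVP of a next step computed alike is estimated by its barrier at B3LYP-D3(BJ)/def2-SVP with the class's median added, give or take 0.6 kcal/mol: it held in eight of ten or more of these steps. This step's own two misses: 3.3 kcal/mol with nothing added, 0.2 kcal/mol with the median added (26.6 kcal/mol against 26.4 kcal/mol); the second is within the allowance. This step belongs to the 79 steps counted.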